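What are the frontier orbital energies of the two molecules in `CCS/[CH:9]=[CH:8]/[CH:7]=[CH2:2].CO/[CH:6]=[CH:5]/C#N>>CCS[C@@H:9]1[CH:8]=[CH:7][CH2:2][C@@H:5](C#N)[C@@H:6]1OC`? Partner A is `[CH2:2]=[CH:7]/[CH:8]=[CH:9]/SCC`, which bears C2, C7, C8 and C9, and partner B is `CO/[CH:6]=[CH:5]/C#N`, which bears C5 and C6. Here the level is ωB97M-V/def2-TZVP//B3LYP-D3(BJ)/def2-SVP in the gas phase, energies are told in electronic energy and a barrier is measured from the separated molecules, save where something else is named. The calculation places the HOMO of partner A at -5.5 eV at B3LYP-D3(BJ)/def2-SVP and the LUMO of partner A at -0.9 eV at B3LYP-D3(BJ)/def2-SVP. Partner B has the HOMO of partner B at -6.8 eV at B3LYP-D3(BJ)/def2-SVP and the LUMO of partner B at -1.1 eV at B3LYP-D3(BJ)/def2-SVP.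

Which pairing of filled and empty orbital is the closer one? The gap from the HOMO of partner A to the LUMO of partner B at B3LYP-D3(BJ)/def2-SVP, 4.4 eV, is smaller than the gap from the HOMO of partner B to the LUMO of partner A at B3LYP-D3(BJ)/def2-SVP, 5.9 eV.

What has to happen to the drawn structures? As drawn, from left to right, this step is a Diels-Alder reaction. C2-C5 and C9-C6 form, and a six-membered ring closes through C2, C7, C8, C9, C6 and C5. C7-C8 rises to a double bond, while C2-C7, C8-C9 and C5-C6 each drop to a single bond. C9 bears the ethylthio group, C6 the methoxy group and C5 the cyano group, and C2 is a methylene end. Three questions are open: how far do the two new bonds get at the saddle point, where on the path does it lie, and do electrons pass between the partners?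

The transition state of this exo path, with its ring of six reacting atoms, has 2.16 Å for C2-C5 and 2.26 Å for C9-C6 at the transition state. The finished bonds stand at a C2-C5 distance of 1.54 Å at the product end of the path and a C9-C6 distance of 1.53 Å.

How far has each bond come in electronic terms? The charges are IAO charges and the bond orders are of Wiberg's kind, in the IAO basis, at B3LYP-D3(BJ)/def2-SVP. In these terms, the bond order of C2-C5 at the transition state, 0.42, is larger than that of C9-C6, 0.35. C2-C5 has made 43% of its change in bond order at the transition state, and C9-C6 has made 35% of its change in bond order. The carbon framework shows a C7-C8 bond order of 1.43 and a C5-C6 bond order of 1.31.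

Where does this place the saddle point? This is an early transition state. Along the path the bonds change in one stage, and the optimised structure has a synchronicity of 0.90 at the transition state.

Do electrons pass between the partners? The saddle point carries a net charge of 0.02 e on partner A at the transition state and a net charge of -0.02 e on partner B at the transition state.

What does it cost to bend each partner into shape? The electronic distortion energy of partner A at B3LYP-D3(BJ)/def2-SVP in the gas phase, 23.5 kcal/mol, is larger than that of partner B, 16.2 kcal/mol. The bent partners then meet with an electronic interaction energy of -23.4 kcal/mol between the two distorted partners at the transition state at B3LYP-D3(BJ)/def2-SVP in the gas phase. The 23.5 kcal/mol of electronic energy to distort partner A, the 16.2 kcal/mol of electronic energy to distort partner B and the electronic interaction energy of -23.4 kcal/mol between them add up to the barrier of 16.3 kcal/mol in electronic energy above the separated molecules at B3LYP-D3(BJ)/def2-SVP in the gas phase.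

How high is the step, and where does it end? The step has a barrier of 22.0 kcal/mol above the separated molecules, in electronic energy at ωB97M-V/def2-TZVP//B3LYP-D3(BJ)/def2-SVP in the gas phase. The path ends with a reaction energy that comes to -39.0 kcal/mol between the separate, relaxed molecules of the two sides, in electronic energy at ωB97M-V/def2-TZVP//B3LYP-D3(BJ)/def2-SVP in the gas phase.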